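`[CH2:5]=[O+:1][O-:4].C[C:9](C)=[CH:6]C=O>>C[C:9]1(C)[CH2:5][O:1][O:4][C@@H:6]1C=O`

`[CH2:5]=[O+:1][O-:4].CC(=O)OC[CH:6]=[C:9](C)C>>CC(=O)OC[C@@H:6]1[O:4][O:1][CH2:5][C:9]1(C)C`

One class holds both reactions shown: taken from left to right as drawn, either one is a 1,3-dipolar cycloaddition of a carbonyl oxide to an alkene.

Same in both: the left-hand side pairs the carbonyl oxide `[CH2:5]=[O+:1][O-:4]`, a chain of C5, O1 and O4 with a formal plus on O1 and a formal minus on O4, with an alkene whose double bond joins C6 to C9, and C9 carries two methyl groups. The right-hand side of each is one neutral molecule built on a five-membered ring with two oxygens bonded to each other. Reading round that ring gives C5, O1, O4, C6, C9. New on the right are C5-C9 and O4-C6: two bonds form. C5-O1 drops to a single bond, C9-C6 drops to a single bond, and the formal charges on O1 and O4 are gone.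

The one changed group sits on C6. In the formyl member, C6 carries the formyl group, bonded through its carbonyl carbon. In the acetoxymethyl member, C6 carries the acetoxymethyl group, bonded through its methylene carbon, with the ester oxygen and the acetyl part further off. On the left, the group stands on the alkene carbon C6; on the right, it stands on the ring carbon C6, which has the new bond to O4.

The same structures, those optimised at B3LYP-D3(BJ)/def2-SVP, are used at both levels; neither the kind of energy nor the medium changes: each number is an electronic reaction energy in the gas phase; for both members the reaction energy is taken between the separate, relaxed molecules of the two sides, right-hand side less left-hand side; lower means more negative or less positive, and a lower member is named only where the two differ by more than 1.0 kcal/mol.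

Taken at B3LYP-D3(BJ)/def2-SVP, the reaction energy is -59.7 kcal/mol in the formyl member's case and -65.5 kcal/mol in the acetoxymethyl member's; the two differ by 5.8 kcal/mol, with the acetoxymethyl member the lower.

The formyl member's reaction energy at B3LYP-D3(BJ)/def2-TZVP amounts to -53.8 kcal/mol, the acetoxymethyl member's to -57.6 kcal/mol: the acetoxymethyl member is lower in reaction energy by 3.8 kcal/mol.

Subtracting the formyl member's reaction energy from the acetoxymethyl member's gives the energy of a formal exchange: the acetoxymethyl member's reaction forwards, the formyl member's backwards.

The step from B3LYP-D3(BJ)/def2-SVP to B3LYP-D3(BJ)/def2-TZVP changes the reaction energy of the formyl member by +5.9 kcal/mol and that of the acetoxymethyl member by +7.9 kcal/mol: the difference goes from -5.8 kcal/mol to -3.8 kcal/mol, a change of 2.0 kcal/mol.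

From 175 reactions of this class 196 pairs were formed and counted: the median sizes are 6.9 kcal/mol for the shift of a reaction energy and 0.4 kcal/mol for the change of a difference; in eight pairs out of ten the change stays at 0.9 kcal/mol or less; of 136 pairs with a lower member at B3LYP-D3(BJ)/def2-SVP, that member is still the lower at B3LYP-D3(BJ)/def2-TZVP in 126, the other one in none, and the call is too close in 10; that count includes this pair.

Given a further pair from this class, take the difference at B3LYP-D3(BJ)/def2-TZVP to be its value at B3LYP-D3(BJ)/def2-SVP: within 0.9 kcal/mol of that value eight times out of ten; the lower member stays the lower in 126 of 136 pairs that can be ranked; single reaction energies are shifted at least twice as much, 6.9 kcal/mol against 0.4 kcal/mol in the median; the 0.9 kcal/mol reflects how the differences scatter, not how accurate either level is.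

For this pair the rule is off by 2.0 kcal/mol, a miss outside the 0.9 kcal/mol that covers eight pairs in ten; at B3LYP-D3(BJ)/def2-SVP as at B3LYP-D3(BJ)/def2-TZVP, the lower reaction energy belongs to the acetoxymethyl member.

How often such an estimate holds was counted on some computed cases of the class; for further cases it may hold less often.

The reaction energies are better taken from ωB97M-V/def2-TZVP, which on the same geometries gives -66.3 kcal/mol for the formyl member and -69.1 kcal/mol for the acetoxymethyl member.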